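`CC(=O)N(C)[C:3]#[C:2][CH2:7][O:4][CH:5]=[CH2:8]`

Notes to self on this one. C3, one end of the triple bond, carries the amide nitrogen, and that nitrogen also bears a methyl and an acetyl group, so the reactant is an ynamide. C2, the other alkyne carbon, carries the methylene C7, and C7 is bonded to the ether oxygen O4. Beyond O4 sits a vinyl group: C5 with its one hydrogen, and C8 as the terminal methylene. The reaction as drawn is `CC(=O)N(C)[C:3]#[C:2][CH2:7][O:4][CH:5]=[CH2:8]>>CC(=O)N(C)[C:3]([CH2:8][CH:5]=[O:4])=[C:2]=[CH2:7]`. The step drawn here, read from left to right, is a propargyl Claisen-type [3,3]-sigmatropic rearrangement to an allene.

Walk the chain: C3, C2, C7, O4, C5, C8, six atoms in a row, with the triple bond at one end and the vinyl double bond at the other. The two end atoms of that chain are the ones that join: C8-C3 forms, a new carbon-carbon bond between the terminal methylene of the vinyl group and the nitrogen-bearing alkyne carbon. In the middle of the chain, O4-C7 breaks, and the ether link is lost. At the saddle point the reacting atoms form a ring of six atoms, those same six. Four other bonds change order. C5-O4 rises to a double bond, and C5 is now an aldehyde carbon with its one hydrogen. C8-C5 drops to a single bond. C7-C2 rises to a double bond and C2-C3 goes from triple to double, so C2 now stands between two double bonds as the centre of an allene, with C7 as its terminal methylene. C3 keeps the nitrogen and now also bears C8, a methylene carrying the aldehyde. No hydrogen moves, and the nitrogen keeps its methyl and acetyl groups.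

Both barriers are electronic energies in the gas phase, counted from the reactant at its lowest located minimum, on geometries from B3LYP-D3(BJ)/def2-SVP. At M06-2X/def2-TZVP this step's barrier is 33.4 kcal/mol, at ωB97M-V/def2-TZVP 31.3 kcal/mol: a move by -2.1 kcal/mol. Its class, 112 steps computed alike, has a median of -1.2 kcal/mol for that change, with eight of ten from -1.8 kcal/mol to -0.9 kcal/mol: this step lies under the lower end of that span. A next step of this class computed alike: its barrier at M06-2X/def2-TZVP plus the class's median, give or take 0.6 kcal/mol, is what to expect at ωB97M-V/def2-TZVP: it held in eight of ten or more of these steps. This step's own sum, 32.2 kcal/mol, misses its barrier at ωB97M-V/def2-TZVP by 0.9 kcal/mol: more than the allowance.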